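Student: How high is the barrier when these two molecules close to the ring, and what does the transition state look like?

Tutor: Let me take you through it the way a forecaster did who saw only the drawn structures, and then set the calculation beside it. To have names for the two molecules: partner A is `[CH2:4]=[N+:6](C)[N-:8]C(C)=O`, which bears C4, N6 and N8, and partner B is `[CH2:2]=[CH:5]C(=O)NC`, which bears C2 and C5. On seeing them, the forecaster thought of a cycloaddition in which a three-atom unit of one molecule adds across the carbon-carbon double bond of the other. The drawn structures show what has to happen. C4-C5 forms and N8-C2 forms, and the product `CNC(=O)[C@@H:5]1[CH2:4][N:6](C)[N:8](C(C)=O)[CH2:2]1` holds a five-membered ring. In that ring the methylamide group stands on C5, the methyl group on N6 and the acetyl group on N8.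

Now the reasoning toward the two lengths. The forecaster judged N8 to be the more nucleophilic end of the three-atom unit, even with the acetyl group on it. It reasoned that C2 should be the electrophilic end of the alkene and that N8 would pair with it. The forecaster pictured C4 as the more electrophilic end of its own molecule, which it thought would pair with C5. The bond from nitrogen was therefore expected to be the more advanced of the two at the saddle point, and the carbon-carbon contact was expected to be the longer one.

Next the barrier. The forecaster argued that the acetyl group should stabilise the three-atom unit and that some of this delocalisation would have to be given up on the way. It thought the alkene would be a mildly activated reaction partner. It reasoned that counting from the complex would add the binding of the two molecules to the climb. As to the place of the saddle point on the path, the forecaster concluded that it should be central, given the advanced bond from nitrogen that it pictured.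

That is the whole forecast. Now to the calculation, geometry to begin with. The transition state located is the exo one, with the amide carbonyl group of partner B turned s-trans to the reacting C5-C2 double bond. For the carbon-carbon contact, the optimised saddle point has a C4-C5 distance of 2.32 Å at the transition state, against a C4-C5 distance of 1.53 Å at the product end of the path. The blind forecast of 2.40 Å for C4-C5 at the transition state was 0.08 Å too long, which counts as a hit. The other new bond, from nitrogen to the methylene end of the alkene, comes out with an N8-C2 distance of 2.18 Å, and the ring ends with an N8-C2 distance of 1.46 Å at the product end of the path. On this second length, the blind forecast of 2.10 Å for N8-C2 at the transition state was 0.08 Å too short, which counts as a hit.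

For the energy we need a convention, and I state it once: the level is ωB97M-V/def2-TZVP//B3LYP-D3(BJ)/def2-SVP in the gas phase and the energies are given in electronic energy, unless something else is named; a barrier is counted from the complex of the two partners. With that fixed, the climb to the saddle point is a 12.8 kcal/mol barrier in electronic energy above the complex of the two partners at ωB97M-V/def2-TZVP//B3LYP-D3(BJ)/def2-SVP in the gas phase. The blind forecast of 14.0 kcal/mol for the barrier in electronic energy above the complex of the two partners at ωB97M-V/def2-TZVP//B3LYP-D3(BJ)/def2-SVP in the gas phase was 1.2 kcal/mol too high, which counts as a hit. Beyond the saddle point the calculation finds a reaction energy of -44.3 kcal/mol in electronic energy between the minima at the two ends of the path at ωB97M-V/def2-TZVP//B3LYP-D3(BJ)/def2-SVP in the gas phase.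

You also asked what the transition state looks like, and lengths alone say only part of that. Here one more convention is needed: by bond order is meant the Wiberg bond order in the IAO basis, by charge the IAO charge, at B3LYP-D3(BJ)/def2-SVP. Counted this way, C4-C5 stands at 30% of its change in bond order at the transition state, and N8-C2 stands at 33% of its change in bond order. Two further bonds can be asked about in the same manner. The saddle point has C4-N6 with a bond order of 1.44 and C5-C2 with a bond order of 1.54. As for the course of the whole path, the path has a single stage, and along the path N8-C2 and C4-C5 change together. That leaves the place of the saddle point between the two ends of the path: the blind forecast that the transition state would be central does not hold: the saddle point is early.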